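Two bonds are made and two are broken in `[CH3:4][OH:9].C[C:6](C)=[N:3]c1cccc(Cl)c1>>[CH2:4]=[O:9].C[CH:6](C)[NH:3]c1cccc(Cl)c1`: H4-C6 forms, H9-N3 forms, H4-C4 breaks and O9-H9 breaks. As drawn, from left to right, this step is an uncatalysed transfer of two hydrogens from an alcohol to an imine. H4 moves from C4 to C6, and H9 moves from O9 to N3. C4-O9 rises to a double bond in `C=O`, and C6-N3 drops to a single bond in `C[CH:6](C)[NH:3]c1cccc(Cl)c1`. The chlorine-bearing ring stays on N3 as drawn.

How high is the saddle point that connects these two ends? From which starting point is that height counted, and how much does the number depend on this choice? On the same geometries, how far does it move from one level of theory to another? And where does the step end?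

Any answer needs a stated convention: energies are given in electronic energy at ωB97M-V/def2-TZVP//B3LYP-D3(BJ)/def2-SVP in the gas phase, unless something else is named, and a barrier is counted from the separated molecules. The calculation gives a 30.8 kcal/mol barrier in electronic energy above the separated molecules at ωB97M-V/def2-TZVP//B3LYP-D3(BJ)/def2-SVP in the gas phase. At the reactant end of the path stands the complex of `CO` and `CC(C)=Nc1cccc(Cl)c1`, a minimum and a starting point of its own. The same saddle point then carries a 38.4 kcal/mol barrier in electronic energy above the complex of the two partners at ωB97M-V/def2-TZVP//B3LYP-D3(BJ)/def2-SVP in the gas phase. Counted from the complex of the two partners the barrier in electronic energy at B3LYP-D3(BJ)/def2-SVP in the gas phase is 12.6 kcal/mol higher than counted from the separated molecules. Keep basis-set superposition in mind: with a double-zeta basis, partners that sit close use each other's basis functions, so the complex and the saddle point both come out a few kcal/mol too low relative to the separated molecules.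

The next question keeps every geometry fixed and changes the level of theory alone. On the geometries optimised at B3LYP-D3(BJ)/def2-SVP, the saddle point's and those of the minima on both sides, the barrier in electronic energy above the separated molecules in the gas phase comes to 19.2 kcal/mol at B3LYP-D3(BJ)/def2-SVP, 28.4 kcal/mol at B3LYP/6-31G(d), 18.3 kcal/mol at PBE0-D3(BJ)/def2-SVP, 23.8 kcal/mol at ωB97X-D/def2-SVP and 30.8 kcal/mol at ωB97M-V/def2-TZVP. Three shifts measure each of these levels against the level of the geometries. Set against B3LYP-D3(BJ)/def2-SVP, B3LYP/6-31G(d)//B3LYP-D3(BJ)/def2-SVP raises the barrier, counted from the separated molecules, by 9.2 kcal/mol, both in electronic energy in the gas phase. Next, set against B3LYP-D3(BJ)/def2-SVP, PBE0-D3(BJ)/def2-SVP//B3LYP-D3(BJ)/def2-SVP moves the barrier, counted from the separated molecules, by 0.9 kcal/mol, which counts as about the same, both in electronic energy in the gas phase. Last, set against B3LYP-D3(BJ)/def2-SVP, ωB97X-D/def2-SVP//B3LYP-D3(BJ)/def2-SVP raises the barrier, counted from the separated molecules, by 4.6 kcal/mol, both in electronic energy in the gas phase.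

What remains is the relation between the two ends of the path. The path ends with a 1.3 kcal/mol reaction energy in electronic energy between the minima at the two ends of the path at B3LYP-D3(BJ)/def2-SVP in the gas phase. The calculation finds a 1.6 kcal/mol reaction energy in electronic energy between the minima at the two ends of the path at ωB97M-V/def2-TZVP//B3LYP-D3(BJ)/def2-SVP in the gas phase.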